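`COCc1ccccc1[C:9]1=[CH:5][C:1](=[O:6])[C:3](=[O:4])[O:8]1`

An aryl group with a methoxymethyl group in the ortho position stands on C9, and two adjacent carbonyl groups stand at C1 and C3 in the reaction as drawn: `COCc1ccccc1[C:9]1=[CH:5][C:1](=[O:6])[C:3](=[O:4])[O:8]1>>COCc1ccccc1[C:9]([CH:5]=[C:1]=[O:6])=[O:8].[C-:3]#[O+:4]`. As drawn, from left to right, this step is a loss of carbon monoxide from a furan-2,3-dione to an alpha-oxoketene. The five-membered ring of the reactant consists of O8, C9, C5, C1 and C3. C3 is the carbonyl carbon of a cyclic ester, with O4 as its carbonyl oxygen and O8 as the ring oxygen. C1 is a ketone carbon that carries O6 and is bonded directly to C3. C9 and C5 share the one carbon-carbon double bond of the ring; C9 also bears the aryl group and O8, while C5 bears one hydrogen. Two bonds break, O8-C3 and C3-C1, and both belong to C3. C3 and O4 leave the ring as carbon monoxide, drawn with a triple bond between them, a formal negative charge on C3 and a formal positive charge on O4. The remaining atoms form an open chain. O8-C9 rises to a double bond, which places a ketone carbonyl group on the carbon that bears the aryl group. C5-C9 drops to a single bond. C1-C5 rises to a double bond. C1 then has double bonds to both C5 and O6, forming the ketene unit, and C5 links this unit to the ketone carbon C9. No structure was relaxed in a solvent model: each such model acts on the gas-phase geometries as they are; barriers are told in electronic energy, at B3LYP-D3(BJ)/def2-SVP; every barrier is taken from the reactant at its lowest located minimum. The barrier of this step is 28.6 kcal/mol in the gas phase, 30.1 kcal/mol in a conductor-like polarizable continuum model of toluene, and the shift is +1.5 kcal/mol. Looking at all 368 counted steps of this class, the shift of the barrier has +1.7 kcal/mol as its median and +0.9 kcal/mol to +2.0 kcal/mol as the span of eight in ten; this step is one of the counted; it lies within that span. Should a further step of the class come up, to get the barrier in the conductor-like model of toluene, add 1.7 kcal/mol to the one in the gas phase; the margin on that is 0.8 kcal/mol, the farthest that the span runs from its median; the margin tells how well the one medium's barrier can stand in for the other's, nothing on the continuum model's accuracy. This step's barrier by the rule is 28.6 kcal/mol plus 1.7 kcal/mol, which is 30.3 kcal/mol, while the conductor-like model of toluene gives 30.1 kcal/mol, so that 0.2 kcal/mol lies between the two, inside the margin; without the 1.7 kcal/mol of the rule the gap is 1.5 kcal/mol.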